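To read off the groups on the reacting atoms, here is the step as drawn: `[H]/[N:3]=[CH:4]/[C:7](C)=[C:5]=C.[H]/N=[CH:2]\N>>[H]/N=[C:2](\N)[C:5](=C)/[C:7](C)=[CH:4]\[NH2:3]`. The steps classed with this one are steps that start from two molecules, taken from a public data set and computed anew; they share one pattern of bonds with it: a carbon-carbon bond forms, a hydrogen-nitrogen bond forms, a carbon-hydrogen bond breaks, a carbon-carbon single bond becomes a double bond, a carbon-carbon double bond becomes a single bond and a carbon-nitrogen double bond becomes a single bond. In the steps of one class the same bonds change and the same ones share an atom; the members have at most 9 non-hydrogen atoms.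

One partner is an allene carrying an imine. C7 is an allene end: it bears a methyl group and the imine carbon C4, and it is double-bonded to the central allene carbon C5, whose other double bond runs to a methylene end. Neither C5 nor C7 has a hydrogen. C4 carries one hydrogen and is double-bonded to N3, and N3 bears one hydrogen of its own. The other partner is formamidine: its carbon C2 bears an imino group, an amino group and H2, the one hydrogen on that carbon.

C2-C5 forms, joining the amidine carbon to the central allene carbon. H2 passes from carbon to nitrogen: C2-H2 breaks and N3-H2 forms. Between those ends, N3-C4 drops to a single bond, C7-C4 rises to a double bond and C5-C7 drops to a single bond. At the saddle point the reacting atoms form a ring of six atoms. New in the product is an open chain: C2 carries C5 where H2 stood, C5 now bears C2, C7 and a methylene end, and N3 is an amino group on C4.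

Both barriers are electronic energies in the gas phase, counted from the separated molecules, on geometries from B3LYP-D3(BJ)/def2-SVP. This step's barrier is 31.3 kcal/mol at B3LYP-D3(BJ)/def2-SVP and 39.7 kcal/mol at ωB97M-V/def2-TZVP: it moves by +8.4 kcal/mol. For that change the class's median is +7.4 kcal/mol over 51 steps computed alike; eight of ten lie between +6.2 kcal/mol and +9.9 kcal/mol; this step lies inside that span. What carries over to a next step computed alike is the barrier at B3LYP-D3(BJ)/def2-SVP plus the class's median, with an allowance of 2.5 kcal/mol, as an estimate of the barrier at ωB97M-V/def2-TZVP: eight of ten or more of the counted steps lay inside. On this step itself the barrier at B3LYP-D3(BJ)/def2-SVP lies 8.4 kcal/mol from the one at ωB97M-V/def2-TZVP; the median added brings it to 38.7 kcal/mol, 1.0 kcal/mol away: within the allowance. This step belongs to the 51 steps counted.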